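Which bonds have to be made and broken in `CC(C)O[C:8](=[O:9])[CH:5]=[C:10]=[O:4].CCO[C:6]#[CH:7]>>CCO[c:6]1[o:9][c:8](OC(C)C)[cH:5][c:10](=[O:4])[cH:7]1`? Two bonds form, O9-C6 and C10-C7, and no bond breaks outright. Every other change you have to follow is a change of bond order, in the atoms that those two new bonds tie into a ring.

What do you have on the left? The ketene `CC(C)O[C:8](=[O:9])[CH:5]=[C:10]=[O:4]` carries an isopropyl ester on C5. C5 is double-bonded to C10, C10 is double-bonded to O4, and C5 is also bonded to the ester carbon C8, which holds the carbonyl oxygen O9 and the isopropoxy group. The other molecule, `[CH:7]#[C:6]OCC`, is an alkyne with an ethoxy group on C6; C6 is triple-bonded to C7, and C7 carries a hydrogen.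

Where does each end go? The ester's carbonyl oxygen O9 bonds to C6, the alkyne carbon with the ethoxy group. The ketene carbon C10 bonds to C7, the alkyne carbon with the hydrogen.

Now count round the ring of the product as drawn: O9, C8, C5, C10, C7, C6, and back to O9. That makes six atoms, so `CCOc1cc(=O)cc(OC(C)C)o1` is a six-membered ring with one oxygen in it, a pyranone.

What becomes of the bonds already there? O9-C8 drops to a single bond. C8-C5 rises to a double bond. C5-C10 drops to a single bond. C6-C7, a triple bond on the left, is drawn as a double bond on the right. O4 stays on C10 as a carbonyl oxygen, drawn with a double bond on both sides of the arrow. The ethoxy group stays on C6, the isopropoxy group stays on C8, and you can see that these two ring carbons stand on either side of O9. Does anything leave? Every atom of the two molecules ends up in the product, and C5 and C7 each still carry their one hydrogen.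

Each number in a solvent rests on single points at the gas-phase geometries, in electronic energy at B3LYP-D3(BJ)/def2-SVP, and is set against the gas phase; the barrier is counted from the complex of the two partners; up to 0.5 kcal/mol counts as about the same. The calculation finds a barrier of 9.7 kcal/mol in the gas phase for this step. In acetonitrile the conductor-like model raises the barrier by 0.2 kcal/mol and SMD raises it by 0.2 kcal/mol: both count as about the same as in the gas phase. In toluene the conductor-like model raises the barrier by 0.1 kcal/mol and SMD lowers it by 0.1 kcal/mol: both count as about the same as in the gas phase. In the conductor-like model the barrier comes out about the same in acetonitrile and in toluene: 0.1 kcal/mol apart. Charges are IAO charges. The labelled atoms are O9 and C8 of the ester, C5, C10 and O4 of the ketene unit, and C6 and C7 of the alkyne; at them O9-C6 and C10-C7 form, while O9-C8, C8-C5, C5-C10 and C6-C7 change their bond order, and C10-O4 changes only in its computed order. At the transition state the labelled atoms bear about as much charge, signs aside, as at the reactant end of the path. Take 100 steps computed alike whose labelled atoms bear about as much charge, signs aside, at the transition state: acetonitrile in the conductor-like model lowers the barrier in 46 of them, leaves it about the same in 36 and raises it in 18; this step is among the 36 with about the same barrier; in SMD acetonitrile leaves this step's barrier about the same.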